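`C[C@@H:4](C(F)(F)F)[CH2:5][N+:1](C)(C)[O-:3]`

N1 carries a formal positive charge, two methyl groups and O3, which carries a formal negative charge. N1 is also joined to the methylene carbon C5. The neighbouring carbon, C4, is a stereocentre bearing a methyl group, a trifluoromethyl group and the hydrogen H4. The reaction as drawn is `C[C@@H:4](C(F)(F)F)[CH2:5][N+:1](C)(C)[O-:3]>>C[C:4](C(F)(F)F)=[CH2:5].C[N:1](C)[OH:3]`.

As drawn, from left to right, this step is a Cope elimination.

The starting material, `C[C@H:4]([CH2:5][N+:1](C)(C)[O-:3])C(F)(F)F`, is a tertiary amine oxide, and it gives two neutral molecules. One bond forms and two break. H4 moves from carbon to oxygen: H4-C4 breaks and H4-O3 forms. C5-N1 breaks as well, which separates the carbon fragment from the nitrogen fragment. The carbon fragment is `[CH2:5]=[C:4](C)C(F)(F)F`, where C4-C5 rises to a double bond; C5 is now a methylene end and C4 is no longer a stereocentre. The nitrogen fragment is `C[N:1](C)[OH:3]`, where the uncharged N1 bears a hydroxyl group made up of O3 and the former H4.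

Gas phase, electronic energies, barriers from the reactant at its lowest located minimum; the geometries come from B3LYP-D3(BJ)/def2-SVP.

From M06-2X/def2-TZVP to ωB97M-V/def2-TZVP this step's barrier goes from 24.2 kcal/mol to 23.5 kcal/mol: by -0.7 kcal/mol.

For that change the class's median is -0.7 kcal/mol over 58 steps computed alike; eight of ten lie between -1.0 kcal/mol and 0.0 kcal/mol; this step lies inside that span.

A next step of this class computed alike: its barrier at M06-2X/def2-TZVP plus the class's median, give or take 0.7 kcal/mol, is what to expect at ωB97M-V/def2-TZVP: it held in eight of ten or more of these steps.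

With nothing added this step's barriers at M06-2X/def2-TZVP and at ωB97M-V/def2-TZVP lie 0.7 kcal/mol apart; adding the median gives 23.5 kcal/mol and leaves 0.0 kcal/mol: within the allowance.

The 58 steps counted include this step.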